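Problem. Take the reaction `C[C:7](C)=[N+:6]=[CH-:5].C[CH2:2]C>>C[C:7](C)([N:6]=[CH2:5])[CH:2](C)C`, in which propane adds across the carbon-nitrogen-carbon unit of `[CH-]=[N+]=C(C)C` to give the single product `C=NC(C)(C)C(C)C`. How high is the barrier, and how long are the three forming and breaking bonds at the transition state? Use this convention. The RGD1 data set reports no path followed from this saddle point at a DFT level; it assigned the saddle point to this reaction with a trained classifier. The saddle point and the energies are the set's: electronic energies at B3LYP-D3/TZVP in the gas phase, each side as the set optimised it, each molecule on its own. Ours, at B3LYP-D3(BJ)/def2-SVP on the set's geometries, are the bond orders (Wiberg, IAO basis) and the IAO charges.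

Solution. Read the structures as drawn. In the reactants, C5 carries the formal negative charge, N6 the positive one, and C7 bears two methyl groups. H2 sits on C2, the middle carbon of propane. In the product, the former H2 is bonded to C5 and C2 is bonded to C7. So C5-H2 forms, C7-C2 forms, and C2-H2 breaks. The drawn C7-N6 double bond drops to a single bond.

What kind of transition state is this? The reacting atoms C5, N6, C7, C2 and H2 form a ring of five atoms, with both new bonds and the breaking bond in one saddle point.

How long are the three bonds there? The optimised saddle point has C5-H2 at 1.29 Å and C7-C2 at 2.82 Å and C2-H2 at 1.51 Å at the transition state.

How far has each bond come in bond order? For the hydrogen's new bond, C5-H2 stands at 61% of its change in bond order. For its old one, C2-H2 stands at 60% of its change in bond order. For the carbon-carbon bond, C7-C2 stands at 32% of its change in bond order. Comparing the two new bonds: at the transition state, C5-H2 is further along than C7-C2. Where does that place the saddle point overall? In the calculation, the saddle point is central.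

How high is the climb? The calculation gives a 40.0 kcal/mol barrier above the separate reactants. What does the product side look like in energy? The computed result is a -37.8 kcal/mol reaction energy. For the way back, note a reverse barrier of 77.9 kcal/mol above the product.

Answer: a barrier of 40.0 kcal/mol above the separate reactants at B3LYP-D3/TZVP; C5-H2 at 1.29 Å and C7-C2 at 2.82 Å and C2-H2 at 1.51 Å at the transition state.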